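The bonds to be made and broken can be read off this drawing: `[N-:6]=[N+:3]=[O:4].COC(=O)[C:7](CO)=[CH2:9]>>COC(=O)[C@@:7]1(CO)[O:4][N:3]=[N:6][CH2:9]1`. As drawn, from left to right, this step is a 1,3-dipolar cycloaddition of nitrous oxide to an alkene. The two bonds to be made are O4-C7 and N6-C9. No bond is drawn as breaking outright: C7-C9 drops to a single bond, and O4-N3 drops to a single bond. The left side holds two molecules. The first, `[N-:6]=[N+:3]=[O:4]`, is a chain of three atoms with N3 in the middle, O4 at one end and N6 at the other, drawn with a negative formal charge on N6 and a positive formal charge on N3. The second, `[CH2:9]=[C:7](CO)C(=O)OC`, is an alkene whose double bond joins C7 to C9. C9 is a terminal methylene carbon with two hydrogens. C7 carries a methyl ester group and a hydroxymethyl group, and the new bond to O4 ends on this carbon. Each end atom of the chain takes one alkene carbon. The right side holds one molecule, `COC(=O)[C@:7]1(CO)[CH2:9][N:6]=[N:3][O:4]1`, with a ring of five atoms: O4, N3, N6, C9 and C7, in that order. Its drawing has no formal charges. C7 is a stereocentre on this side, drawn as one of two mirror forms, and the left side has no stereocentre.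

The level is B3LYP-D3(BJ)/def2-SVP in the gas phase, for geometries and harmonic frequencies too; for both reaction energies the reactant side's energy is taken off the product side's: a difference between the separate, relaxed molecules of the two sides; throughout this class two molecules become one; free energies are for ideal gases at 298.15 K, each species at 1 atm. The correction of this step is +13.8 kcal/mol: its reaction energy is -7.2 kcal/mol in electronic energy and 6.6 kcal/mol in free energy. By itself the entropy term is +12.2 kcal/mol: of two molecules' translation and rotation only one molecule's is left in the product; zero-point energy and thermal enthalpy make up the other +1.6 kcal/mol of the correction. Taking every class together, over 22,021 computed steps in which two molecules become one, none larger than 28 non-hydrogen atoms, the middle one of the corrections is +18.1 kcal/mol; four in five stay between +16.1 kcal/mol and +19.7 kcal/mol; where no class is known, add 18.1 kcal/mol to the electronic reaction energy and keep a margin of 2.0 kcal/mol. The margin is too narrow for some kinds of joining, though, whose correction is only about 15 kcal/mol. For the 152 steps counted in this class alone the correction has a median of +14.3 kcal/mol and spans +13.6 kcal/mol to +15.3 kcal/mol in four cases of five; this step lies inside that range. The finer rule puts the reaction energy in free energy of a further step of the class at its electronic reaction energy plus 14.3 kcal/mol, margin 1.0 kcal/mol (how far that range reaches from its median); the two margins come from how far the corrections scatter; the error of the level itself is in neither. The coarser rule, worked on this step, gives 10.9 kcal/mol where the calculation has 6.6 kcal/mol: 4.3 kcal/mol apart, outside the coarser rule's margin of 2.0 kcal/mol. With the class's median instead, -7.2 kcal/mol plus 14.3 kcal/mol makes 7.1 kcal/mol, 0.5 kcal/mol away from the computed 6.6 kcal/mol, inside the class's margin of 1.0 kcal/mol; of the two the class's rule lands nearer.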